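The bonds to be made in `[CH:3]#[N+:7][NH-:8].c1coc([C:4]#[N:6])n1>>c1coc(-[c:4]2[nH:8][n:7][cH:3][n:6]2)n1` are C3-N6 and N8-C4, and the bonds to be reworked are the two triple bonds, C3-N7 and N6-C4. As drawn, from left to right, this step is a 1,3-dipolar cycloaddition of a nitrile imine to a nitrile.

What are the two molecules? `[CH:3]#[N+:7][NH-:8]` is the parent nitrile imine, an open chain of three heavy atoms: C3, N7 and N8. C3 bears one hydrogen and is joined by a triple bond to N7, which carries the positive formal charge. N7 is bonded to N8, which bears one hydrogen and the negative formal charge. `[N:6]#[C:4]c1ncco1` is an oxazole with a cyano group, in which C4 is triple-bonded to N6.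

What sits at the reacting atoms? Each end of the chain, C3 and N8, bears one hydrogen and nothing else beyond N7. C4 carries the oxazole, a five-membered ring, and is attached to the ring carbon that stands between the ring oxygen and the ring nitrogen. N6 is terminal and bears no substituent.

Which atoms pair up? C3 meets N6, and N8 meets C4, so the two ends of the chain reach the two ends of the cyano group. N7 gains no new partner. At the saddle point the reacting atoms form a ring of five atoms.

What is new in the product? `[cH:3]1[n:7][nH:8][c:4](-c2ncco2)[n:6]1` holds a new five-membered ring, a triazole, closed by C3-N6 and N8-C4. C4 now bears the oxazole as a ring substituent, and the formal charges on N7 and N8 are gone.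

Both barriers are electronic energies in the gas phase, counted from the separated molecules, on geometries from B3LYP-D3(BJ)/def2-SVP. -4.5 kcal/mol: by so much this step's barrier moves from B3LYP/def2-SVP, 8.7 kcal/mol, to B3LYP-D3(BJ)/def2-SVP, 4.2 kcal/mol. For that change the class's median is -5.5 kcal/mol over 32 steps computed alike; eight of ten lie between -6.8 kcal/mol and -4.6 kcal/mol; this step lies over the upper end of that span. What to allow for on a next step of this class computed alike: 1.3 kcal/mol around the barrier at B3LYP/def2-SVP with the class's median added, as in eight of ten or more of these steps. This step's own sum, 3.2 kcal/mol, misses its barrier at B3LYP-D3(BJ)/def2-SVP by 1.0 kcal/mol: within the allowance; the allowance is the longer of the span's two sides, so a step beyond the span's nearer end can still lie within the allowance; with nothing added the two barriers lie 4.5 kcal/mol apart; this step is itself among the 32 steps counted.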